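Question: how does the hydroperoxy group of `[H]/N=C(/C=C\C)OO` travel along the carbon chain to give `CC(C=C=N)OO`, and what does the journey cost?

Read the structures as drawn. In the labelled reactant `[H]/N=[C:6]([O:4]O)/[CH:3]=[CH:8]\C`, C6 is the carbon of an imine: it is double-bonded to a nitrogen that carries one hydrogen, it carries the hydroperoxy group through O4, and it is joined to C3. C3 is double-bonded to C8, and C8 bears a methyl group. In the product `C[CH:8]([O:4]O)[CH:3]=[C:6]=N` the hydroperoxy group stands on C8, next to that methyl group, and C6 has a double bond on either side, one to nitrogen and one to C3. Four changes are therefore needed. C8-O4 forms. C6-O4 breaks. C3-C8 drops to a single bond. C6-C3 rises to a double bond. The reacting atoms O4, C6, C3 and C8 form a ring of four atoms at the transition state.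

What would one expect from the structures alone? The forecaster reasoned that a shift of an oxygen substituent through a four-membered arrangement is electronically disfavoured, so that the barrier should not be small. It thought that the lone pair on nitrogen could push electron density toward C6 as the oxygen leaves, and that positive charge building up would be spread over C6, C3 and C8, with the methyl group expected to steady the end position. The forecaster judged the hydroperoxy fragment a reasonable leaving group. It expected the breaking of C6-O4 to come before the making of C8-O4, with a stretching stage and then a closing stage over a single saddle point. The forecaster thought that the cumulated product should be less comfortable than the conjugated reactant, and it expected a central transition state. These helping effects were expected to offset part of the cost of the disfavoured shift.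

Now follow the path itself. Two conventions come first: unless something else is named, an energy here is an electronic energy at B3LYP-D3(BJ)/def2-SVP in the gas phase, and a barrier is counted from the minimum at the reactant end of the path; and by bond order is meant the Wiberg bond order in the IAO basis, by charge the IAO charge.

On the reactant side of the summit, look at where O4 stands between its two carbons: at 27% of the stretch of the path in which the bonds change the electronic energy at B3LYP-D3(BJ)/def2-SVP in the gas phase is 48.3 kcal/mol above the minimum at the reactant end of the path, with C8-O4 at 2.26 Å (bond order 0.12), C6-O4 at 1.77 Å (0.64). The next thing to locate is the summit, and the transition state comes at 54% of the stretch of the path in which the bonds change. On its position, the blind forecast that the transition state would be central holds: judged by how far the bond changes have come, the transition state is central. Beyond the summit, look at the same two distances again: at 74% of the stretch of the path in which the bonds change the electronic energy at B3LYP-D3(BJ)/def2-SVP in the gas phase is 52.9 kcal/mol above the minimum at the reactant end of the path, with C8-O4 at 1.84 Å (bond order 0.62), C6-O4 at 2.15 Å (0.16).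

Do the two carbon-oxygen bonds change one after the other? In the calculation C6-O4 is half changed at 40% of the stretch of the path in which the bonds change, while C8-O4 is half changed at 60% of that stretch. As to the sequence, the blind forecast that C6-O4 would change before C8-O4 along the path has the numbers leaning in its favour: they put C6-O4 ahead, though not by enough on every measure for a firm call. The forecast that the path would run in two stages does not hold: the path runs in one stage.

How high is the summit? The path tops out with a 58.3 kcal/mol barrier in electronic energy above the minimum at the reactant end of the path at B3LYP-D3(BJ)/def2-SVP in the gas phase. A single-point energy on the same geometries yields a 60.8 kcal/mol barrier in electronic energy above the minimum at the reactant end of the path at ωB97M-V/def2-TZVP//B3LYP-D3(BJ)/def2-SVP in the gas phase. For the height, the blind forecast of 38.0 kcal/mol for the barrier in electronic energy above the minimum at the reactant end of the path at B3LYP-D3(BJ)/def2-SVP in the gas phase lies 20.3 kcal/mol under the calculated value.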